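`CC(=O)c1ccc([C:1]2=[CH:9][CH:3]=[CH:4][CH2:6][S:2]2)cc1`

C1, the ring carbon bonded to sulfur on the unsaturated side, carries a benzene ring with an acetyl group para to that attachment, and C6 is a methylene carbon between S2 and C4, as the reaction shows: `CC(=O)c1ccc([C:1]2=[CH:9][CH:3]=[CH:4][CH2:6][S:2]2)cc1>>CC(=O)c1ccc([C:1](/[CH:9]=[CH:3]\[CH:4]=[CH2:6])=[S:2])cc1`. The step drawn here, read from left to right, is a six-electron ring opening of a 2H-thiopyran, in which the bond from sulfur to the saturated ring carbon breaks, to an open-chain thiocarbonyl compound with a cis middle double bond. The molecule on the left is a six-membered ring of five carbons and one sulfur. Within it, C9-C1 and C4-C3 are the drawn double bonds, linked through the single bond C3-C9. S2 bears no hydrogen and has C1 and C6 as its two neighbours. C9, C3 and C4 each bear one hydrogen. C1 has no hydrogen: its three neighbours are S2, C9 and the benzene ring. The molecule on the right has an open chain in place of that ring. S2 is a terminal atom on C1, making C1 a thiocarbonyl carbon with the benzene ring and C9 as its other partners. C6 is a methylene end on C4. Every pair of atoms bonded on the right is already bonded on the left; what is new on the right is double-bond order between existing partners. Gone is S2-C6: S2 and C6 share no bond on the product side. S2-C1 rises to a double bond. C6-C4 rises to a double bond as well. C3-C9 rises to a double bond, and this is the cis one in the middle of the chain. C9-C1 drops to a single bond. C4-C3 drops to a single bond. Both levels are run on one set of geometries, from B3LYP-D3(BJ)/def2-SVP; each reaction energy is taken between the reactant and the product, each at its lowest located minimum; all energies are electronic energies in the gas phase. For this step the calculation gives a reaction energy of 15.8 kcal/mol at B3LYP/def2-SVP and of 16.1 kcal/mol at B3LYP-D3(BJ)/def2-SVP; the shift is +0.3 kcal/mol. In this class, with 290 steps counted, the same change of level shifts the reaction energy by +2.7 kcal/mol in the median, by +1.4 kcal/mol to +4.0 kcal/mol in eight of ten; among those counted, this step lies under that span. On a further step of the class, the estimate of the reaction energy at B3LYP-D3(BJ)/def2-SVP is the value at B3LYP/def2-SVP plus 2.7 kcal/mol; the margin is 1.3 kcal/mol (how far the span above reaches from its median); the margin tells how well the one level can stand in for the other in this class, not how accurate either is. Applied to this step, the rule turns 15.8 kcal/mol into 18.5 kcal/mol (plus 2.7 kcal/mol), where B3LYP-D3(BJ)/def2-SVP gives 16.1 kcal/mol, a gap of 2.4 kcal/mol, outside the margin.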